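Let us start with what stands on the board: `C[CH:2]([CH:1]=[CH2:3])[CH2:8][CH2:5]N`. C2 carries a methyl group, the vinyl unit made of C1 and C3, and the methylene C8. C8 leads on to C5, and C5 bears the amino group and the hydrogen H5. On the product side we draw two molecules, `C/[CH:2]=[CH:1]\[CH3:3]` and `N[CH:5]=[CH2:8]`.

Now the bonds. C3-H5 forms. H5-C5 breaks, and so does C2-C8. Between C2 and C1 the drawing goes to a double bond, between C3 and C1 to a single bond, and C5-C8 rises to a double bond in the fragment that keeps the nitrogen. Going round C1, C2, C8, C5, H5 and C3, we count a ring of six reacting atoms.

Before we look at any number, we have a forecast made from the structures alone. The forecaster reasoned that the nitrogen lone pair would weaken the bond from C5 to H5 as it stretches. It reasoned that the hydrogen should therefore leave C5 with ease, and that its transfer should run ahead of the cleavage between C2 and C8. The forecaster mistakenly thought that nothing would stabilise the fragments as radicals (a radical at C2 would in fact be allylic and stabilised by resonance), so it expected a single cyclic passage without any intermediate. The forecaster argued that breaking a carbon-carbon single bond should be costly, but it expected the amino group to bring the cost down. The forecaster judged that the six-membered arrangement would be reached well before the carbon-carbon bond is gone, so it expected a saddle point in the middle of the bond changes.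

Now we walk the path, and we need two conventions. For the energies, what follows is electronic energy at B3LYP-D3(BJ)/def2-SVP in the gas phase wherever nothing else is named, with each barrier counted from the minimum at the reactant end of the path. For the bonds, by bond order is meant the Wiberg bond order in the IAO basis.

We begin at the reactant end and look at where H5 stands between its two carbons, and at the carbon-carbon bond that has to go. 3% into the stretch of the path in which the bonds change, the electronic energy at B3LYP-D3(BJ)/def2-SVP in the gas phase stands at 17.1 kcal/mol above the minimum at the reactant end of the path; C3-H5 is 1.93 Å long (bond order 0.05), H5-C5 is 1.09 Å long (0.90), C2-C8 is 1.73 Å long (0.91).

Next we go to the top of the profile and look at the same three bonds again. 51% into that stretch the energy stands at 52.3 kcal/mol; C3-H5 is 1.33 Å long (bond order 0.52), H5-C5 is 1.46 Å long (0.39), C2-C8 is 2.10 Å long (0.48).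

What does this make of the height of the climb? Along this path we have a barrier in electronic energy above the minimum at the reactant end of the path at B3LYP-D3(BJ)/def2-SVP in the gas phase that comes to 52.3 kcal/mol. A single-point energy on the same geometries yields a barrier in electronic energy above the minimum at the reactant end of the path at ωB97M-V/def2-TZVP//B3LYP-D3(BJ)/def2-SVP in the gas phase that comes to 58.9 kcal/mol. Set against that height, the blind forecast of 42.0 kcal/mol for the barrier in electronic energy above the minimum at the reactant end of the path at B3LYP-D3(BJ)/def2-SVP in the gas phase lies 10.3 kcal/mol under the calculated value.

Where on the path is the saddle point? The blind forecast that the transition state would be central holds: judged by how far the bond changes have come, the transition state is central.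

How many stages does the profile have? On this, the forecast that the path would run in one stage holds: the path runs in one stage.

That leaves the sequence of the hydrogen transfer and the carbon-carbon cleavage: the forecast that C3-H5 would change before C2-C8 along the path stays open: the calculation does not settle it.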